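`C=[CH:4][CH:3]=O.C/[CH:6]=[CH:5]\O`

I start with the bonds. C5-C3 forms. C6-C4 forms. C3-C4 breaks. C5-C6, the double bond of the enol, drops to a single bond.

Now the structures. One partner is `C=[CH:4][CH:3]=O`. It carries a doubly bonded methylene group on C4 and the aldehyde oxygen on C3, and C3 and C4 are joined to each other. The other partner is `C/[CH:6]=[CH:5]\O`. Here C6 bears the methyl group and C5 bears the hydroxyl group. The product is `C=[CH:4][CH:6](C)[CH:5](O)[CH:3]=O`. I read its chain: C4 is bonded to C6, C6 to C5, C5 to C3. The enol's two carbons now stand between C4 and C3. The formyl group ends up on the carbon with the hydroxyl group, the vinyl group on the carbon with the methyl group.

At the transition state the reacting atoms form a ring of four atoms: C3, C4, C6, C5. I commit to that ring and follow it.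

My questions. Do the two new bonds close together or one after the other? When does the old bond let go? Where on the path does the transition state lie? How high is it?

I fix my terms before I look at anything. For the bonds, by bond order is meant the Wiberg bond order in the IAO basis. For the energies, unless something else is named, an energy here is an electronic energy at B3LYP-D3(BJ)/def2-SVP in the gas phase, and a barrier is counted from the complex of the two partners.

I begin near the reactant end and look at the three distances in the ring. What stands between C5 and C3, what between C6 and C4, and what is left of the bond that joins the formyl carbon to its vinyl neighbour? In the calculation, 26% into the stretch of the path in which the bonds change, the electronic energy at B3LYP-D3(BJ)/def2-SVP in the gas phase stands at 40.4 kcal/mol above the complex of the two partners; C5-C3 is 2.00 Å long (bond order 0.26), C6-C4 is 2.33 Å long (0.06), C3-C4 is 1.50 Å long (0.99).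

I keep these three bonds in view and move on. The next thing to look at is the top of the profile. The same three distances again, and the same three bond orders, are what I want there. At the top, 54% into that stretch the energy stands at 65.9 kcal/mol; C5-C3 is 1.65 Å long (bond order 0.76), C6-C4 is 2.05 Å long (0.37), C3-C4 is 1.67 Å long (0.74).

Where is that top on the path? The transition state comes at 54% of the stretch of the path in which the bonds change. Then the character of that point: judged by how far the bond changes have come, the transition state is central.

Now the sequence of the two new bonds. Along the path C5-C3 changes before C6-C4. And the new bond at the formyl carbon against the old one at the same carbon? Along the path C5-C3 changes before C3-C4. Is there a resting place anywhere in between? The path runs in one stage.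

The height remains. The path's own top corresponds to a barrier in electronic energy above the complex of the two partners at B3LYP-D3(BJ)/def2-SVP in the gas phase that comes to 65.9 kcal/mol. On the same geometries, the second computation yields a barrier in electronic energy above the complex of the two partners at ωB97M-V/def2-TZVP//B3LYP-D3(BJ)/def2-SVP in the gas phase that comes to 66.4 kcal/mol.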